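Note to self on this one: hold on to the ring. In `[H]/N=[C:5](/[C:7](C)=[N:8]\C)[NH:9]N>>C[N:8]([C:7](C)=[C:5]=N)[NH:9]N`, the reacting atoms C5, C7, N8 and N9 form a ring of four atoms at the saddle point.

Reading the left side: C5 carries a doubly bonded nitrogen with its hydrogen, and it is also joined to C7 and N9. N9 carries a terminal amino nitrogen. C7 has a methyl group and a double bond to N8, and N8 has a methyl group of its own. Reading the right side: N9 now stands on N8, and C5 has lost it. So N9 moves across the chain. The N9-N8 bond forms and the N9-C5 bond breaks. C5-C7 rises to a double bond, and C7-N8 drops to a single bond. C5 ends up double-bonded to C7 and to its own nitrogen.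

The saddle point and the minima on both sides were optimised at B3LYP-D3(BJ)/def2-SVP in the gas phase. Every other level here is a single point on those same geometries. So what is open? How high is this one saddle point at each level? Which way does each shift go, and by how much? And where does the product end of the path lie?

Convention for these notes: energies are given in electronic energy at B3LYP-D3(BJ)/def2-SVP in the gas phase, unless something else is named, and a barrier is counted from the minimum at the reactant end of the path.

Shifts come first, barriers afterwards. The opening question is what the dispersion term does to the barrier. At B3LYP-D3(BJ)/def2-SVP, in electronic energy, the D3(BJ) dispersion term moves the barrier, counted from the minimum at the reactant end of the path, by 0.5 kcal/mol, which counts as about the same. Next come the two levels that also carry another basis set. Going from B3LYP-D3(BJ)/def2-SVP to M06-2X/def2-TZVP//B3LYP-D3(BJ)/def2-SVP, in electronic energy in the gas phase, raises the barrier, counted from the minimum at the reactant end of the path, by 4.5 kcal/mol. Now the same question for the remaining level. Going from B3LYP-D3(BJ)/def2-SVP to ωB97M-V/def2-TZVP//B3LYP-D3(BJ)/def2-SVP, in electronic energy in the gas phase, raises the barrier, counted from the minimum at the reactant end of the path, by 3.7 kcal/mol.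

Now the barriers themselves, taken in that same order, with the geometry's own level at the head. In the calculation, the barrier in electronic energy above the minimum at the reactant end of the path in the gas phase, always with the saddle point and the minima on both sides as optimised at B3LYP-D3(BJ)/def2-SVP, comes to 84.3 kcal/mol at B3LYP-D3(BJ)/def2-SVP, 84.8 kcal/mol at B3LYP/def2-SVP, 88.8 kcal/mol at M06-2X/def2-TZVP and 88.0 kcal/mol at ωB97M-V/def2-TZVP.

The product end gets the same treatment, in the same order of levels. How far apart do the two minima lie? The calculation arrives at a reaction energy in electronic energy between the minima at the two ends of the path at B3LYP-D3(BJ)/def2-SVP in the gas phase that comes to 42.6 kcal/mol. Next stands a reaction energy in electronic energy between the minima at the two ends of the path at B3LYP/def2-SVP//B3LYP-D3(BJ)/def2-SVP in the gas phase that comes to 43.1 kcal/mol. Then comes a reaction energy in electronic energy between the minima at the two ends of the path at M06-2X/def2-TZVP//B3LYP-D3(BJ)/def2-SVP in the gas phase that comes to 41.9 kcal/mol. The list closes with a reaction energy in electronic energy between the minima at the two ends of the path at ωB97M-V/def2-TZVP//B3LYP-D3(BJ)/def2-SVP in the gas phase that comes to 43.1 kcal/mol.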